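In `C/[N:3]=[CH:8]/[O:5][c:9]1ccc(F)cn1` and `C/[N:3]=[CH:8]/[O:5][c:9]1ccccn1`, N3 carries a methyl group and is double-bonded to C8, which bears a hydrogen. O5 links C8 to C9, a pyridine ring carbon next to the ring nitrogen. The drawn step moves C9 from O5 to N3: C9-N3 forms and C9-O5 breaks. O5-C8 rises to a double bond and C8-N3 drops to a single bond. The fluoro member carries fluorine on the ring carbon para to C9, where the hydrogen member has hydrogen. That ring carbon is neither a reacting atom nor bonded to one.

The forecaster pictured N3 attacking C9 as an electron-poor aromatic carbon, with electron density spreading over the ring nitrogen and the ring positions conjugated with C9. It reasoned that a group pulling density out of the ring should stabilise that build-up and lower the barrier. The forecaster judged that fluorine would act in two opposing ways here: a strong inductive pull and a weak donation from its lone pairs. It thought the pull would outweigh the donation on a ring already made electron-poor by its own nitrogen. The fluoro member should therefore have the lower barrier of the two. The forecaster thought that the remoteness of the group and the partial cancelling of its two effects would keep the gap in check, and it guessed a figure for that gap.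

Unless something else is named, an energy here is an electronic energy at ωB97M-V/def2-TZVP on geometries from B3LYP-D3(BJ)/def2-SVP in the gas phase, and a barrier is counted from the reactant at its lowest located minimum. The blind forecast that the fluoro member would have the lower barrier does not hold: the barrier in electronic energy above the reactant at its lowest located minimum at ωB97M-V/def2-TZVP//B3LYP-D3(BJ)/def2-SVP in the gas phase for the hydrogen member, 39.7 kcal/mol, is lower than that for the fluoro member, 41.0 kcal/mol. On the size of the gap, the blind forecast of 1.0 kcal/mol for the gap by which the fluoro member would lie below the other, both barriers taken in electronic energy above the reactant at its lowest located minimum at ωB97M-V/def2-TZVP//B3LYP-D3(BJ)/def2-SVP in the gas phase, came out 2.3 kcal/mol too large. Set out from one member to the other, the barrier in electronic energy above the reactant at its lowest located minimum at ωB97M-V/def2-TZVP//B3LYP-D3(BJ)/def2-SVP in the gas phase of the fluoro member lies 1.3 kcal/mol above that of the hydrogen member.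

The next place to look is the transition state of each member, with C9 as the atom shared by the two bonds in question. By bond order is meant the Wiberg bond order in the IAO basis, by charge the IAO charge, at B3LYP-D3(BJ)/def2-SVP. Side by side, the two members are about the same in the share of its change in bond order that C9-N3 has made, the share of its change in bond order that C9-O5 has made, the charge on C9, the charge on O5 and the charge on N3, all at the transition state. The forming C9-N3 and the breaking C9-O5 can then be read within each member. At the transition state of the fluoro member, C9-O5 and C9-N3 are about equally far along, and C9-O5 and C9-N3 are about equally far along at the transition state of the hydrogen member. Along the path, the transition state is central in both members.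

At the end of the step stands the product, `C[N:3]([CH:8]=[O:5])[c:9]1ccc(F)cn1` for the fluoro member and `C[N:3]([CH:8]=[O:5])[c:9]1ccccn1` for the hydrogen member, with N3 bonded to the methyl group, C8 and C9. For the energy of that end point, the reaction energy in electronic energy between the separate, relaxed molecules of the two sides at ωB97M-V/def2-TZVP//B3LYP-D3(BJ)/def2-SVP in the gas phase for the hydrogen member, -22.1 kcal/mol, and that for the fluoro member, -21.6 kcal/mol, are about the same. For a second look at the barriers, the barrier in electronic energy above the reactant at its lowest located minimum at B3LYP-D3(BJ)/def2-SVP in the gas phase for the hydrogen member, 40.0 kcal/mol, is lower than that for the fluoro member, 41.1 kcal/mol.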